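Propanoyl member: `CCC(=O)[C@H:1]1[CH2:7][C:9](C(F)(F)F)=[N:2]1>>CCC(=O)/[CH:1]=[N:2]/[C:9](C(F)(F)F)=[CH2:7]`

Fluoro member: `FC(F)(F)[C:9]1=[N:2][C@H:1](F)[CH2:7]1>>FC(F)(F)[C:9](=[CH2:7])/[N:2]=[CH:1]/F`

Each of the two reactions drawn here, read from left to right, is a four-electron ring opening of a 1-azetine.

The single change between the two: the group on C1, a propanoyl group in the propanoyl member, a fluorine atom in the fluoro member. In the propanoyl member the carbonyl carbon of that group is the atom bonded to C1, with an ethyl tail beyond it; in the fluoro member fluorine is bonded straight to C1. Each reactant is an azetine, a four-membered ring with one nitrogen and three carbons. Round the ring, in both members: C1 carries a hydrogen and the varied group, C7 is a methylene carbon, C9 carries a trifluoromethyl group and is double-bonded to N2, and N2 is bonded back to C1. One bond breaks, C7-C1, and no bond forms. C7-C9 rises to a double bond, N2-C1 rises to a double bond, and C9-N2 drops to a single bond. C1 is one end of the breaking bond, so the varied group sits directly on a reacting atom. The trifluoromethyl group stays on C9 in both. The products are open chains with the atom sequence C7, C9, N2, C1: a methylene end at C7, and at C1 a hydrogen with the propanoyl group or the fluorine atom.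

For either member a barrier is the height above the reactant at its lowest located minimum; no lower barrier is named where the two lie within 1.0 kcal/mol; the numbers compared are electronic energies at B3LYP-D3(BJ)/def2-SVP; one set of geometries, from the gas phase, serves both media. The propanoyl member's barrier stands at 31.7 kcal/mol and the fluoro member's at 26.6 kcal/mol in the gas phase; the fluoro member's is the lower by 5.1 kcal/mol. For the propanoyl member the barrier in a conductor-like polarizable continuum model of acetonitrile is 31.5 kcal/mol, for the fluoro member it is 27.1 kcal/mol: the fluoro member has the lower one, by 4.4 kcal/mol. The barriers move by -0.2 kcal/mol for the propanoyl member and by +0.5 kcal/mol for the fluoro member between the gas phase and the conductor-like model of acetonitrile; the gap between the two, counted as the fluoro member's barrier less the propanoyl member's, changes from -5.1 kcal/mol to -4.4 kcal/mol, by 0.7 kcal/mol. With 399 pairs of 336 reactions of this class counted, 0.4 kcal/mol is the median size of a barrier's move and 0.4 kcal/mol that of a gap's; eight of ten gaps move by 0.9 kcal/mol or less; 266 of the pairs have a gap that is called in the gas phase: in the conductor-like model of acetonitrile the order is kept in 248 of these, turned round in none and too close to call in 18; the count holds this pair too. As for a further pair of this class, what the gap is in the gas phase serves as the estimate in the conductor-like model of acetonitrile, and 0.9 kcal/mol is what eight of ten keep within; against a gap's 0.4 kcal/mol, a barrier's own median move is 0.4 kcal/mol: no more; the 0.9 kcal/mol comes from the spread of the gaps' moves and holds nothing of the error of the continuum model. This pair's gap moves by 0.7 kcal/mol, within the 0.9 kcal/mol that eight of ten keep; the fluoro member has the lower barrier in the gas phase and in the conductor-like model of acetonitrile alike: the order holds.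

How often such an estimate holds was counted on some computed cases of the class; for further cases it may hold less often.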